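The reactant `C#[C:1][C:9](C)(C)[NH:6][C:5](C)=O` carries its reacting atoms in a short chain. C9 is a quaternary carbon that bears two methyl groups, the ethynyl group through C1, and the nitrogen N6. N6 keeps one hydrogen and is joined to the carbonyl carbon C5, which holds a methyl group and the carbonyl oxygen. C1 is the inner carbon of the triple bond; its neighbour carries the acetylenic hydrogen. The products are the imine `C[C:9](C)=[NH:6]` and the alkynyl ketone `C#[C:1][C:5](C)=O`. To get from one side to the other, C5-C1 forms, C9-C1 breaks and N6-C5 breaks, while C9-N6 rises to a double bond. The atoms C1, C9, N6 and C5 make up a ring of four atoms at the transition state.

From the structures one would expect a costly reorganisation. The forecaster reasoned that a four-centre array in a medium that offers no assistance should be intrinsically expensive. It reasoned that the two methyl groups on C9 would ease the lengthening of C9-C1, and that the carbonyl oxygen would take up electron density as C1 comes toward C5. The forecaster judged C1 to be a poor nucleophile and the amide carbonyl a deactivated electrophile, so the closing of C5-C1 was expected to be the demanding motion. The forecaster pictured C5-C1 changing before N6-C5, with the nitrogen-carbonyl bond expected to give way only as a tetrahedral-like arrangement at C5 collapses. The path should therefore run in two stages through one saddle point, and that saddle point was expected to lie late, toward the products.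

Two conventions come before the numbers. For the energies, what follows is electronic energy at B3LYP-D3(BJ)/def2-SVP in the gas phase wherever nothing else is named, with each barrier counted from the minimum at the reactant end of the path. For the bonds, by bond order is meant the Wiberg bond order in the IAO basis, by charge the IAO charge.

The place to look at the reactant end is the distance between C1 and C5 and, beside it, the two bonds that join C1 to C9 and N6 to C5. There, at 3% of the stretch of the path in which the bonds change the electronic energy at B3LYP-D3(BJ)/def2-SVP in the gas phase is 17.5 kcal/mol above the minimum at the reactant end of the path, with C5-C1 at 2.41 Å (bond order 0.02), C9-C1 at 1.50 Å (1.00), N6-C5 at 1.43 Å (1.02).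

What to look at next is the middle of the stretch, where all three distances of the four-atom ring can be read side by side. There, at 50% of that stretch the energy is 78.9 kcal/mol, with C5-C1 at 1.85 Å (bond order 0.49), C9-C1 at 2.04 Å (0.39), N6-C5 at 1.61 Å (0.74).

Where does the saddle point lie? In the calculation, the transition state lies at 54% of the stretch of the path in which the bonds change. Regarding that position, the blind forecast that the transition state would be late does not hold: judged by how far the bond changes have come, the transition state is central. One comparison of the two breaking bonds is settled there: at the transition state, C9-C1 is further along than N6-C5.

Do the bonds change one after the other? Each has its own midpoint on the path. C9-C1 is half changed at 46% of the stretch of the path in which the bonds change. C5-C1 is half changed at 52% of that stretch. N6-C5 is half changed at 60% of that stretch. As to the sequence, the blind forecast that C5-C1 would change before N6-C5 along the path has the numbers leaning in its favour: they put C5-C1 ahead, though not by enough on every measure for a firm call. The forecast that the path would run in two stages does not hold: the path runs in one stage.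

How high is the top of the path? The computed profile has a 79.5 kcal/mol barrier in electronic energy above the minimum at the reactant end of the path at B3LYP-D3(BJ)/def2-SVP in the gas phase. On the same geometries the second level yields an 82.0 kcal/mol barrier in electronic energy above the minimum at the reactant end of the path at ωB97M-V/def2-TZVP//B3LYP-D3(BJ)/def2-SVP in the gas phase. For the height, the blind forecast of 60.0 kcal/mol for the barrier in electronic energy above the minimum at the reactant end of the path at B3LYP-D3(BJ)/def2-SVP in the gas phase came out 19.5 kcal/mol too low.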